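Student: I keep seeing one barrier quoted for this cycloaddition, so how high is it, and at which level?

Tutor: Let us start with the structures as drawn. The diene is `FC(F)(F)/[CH:5]=[CH:4]/[CH:7]=[CH2:1]`. It carries a trifluoromethyl group on C5, while its other terminus, C1, is a plain methylene end. The inner carbons C4 and C7 bear only hydrogen. The partner is `NC(=O)[CH:6]=[CH2:9]`, in which the primary amide group sits on C6 and C9 is again a methylene end.

The product is `NC(=O)[C@H:6]1[C@@H:5](C(F)(F)F)[CH:4]=[CH:7][CH2:1][CH2:9]1`. Reading it against the two starting molecules tells us what has to happen. C1-C9 forms and C5-C6 forms, so a ring closes, with the trifluoromethyl group and the amide group on neighbouring ring carbons. C7-C4 rises to a double bond. C1-C7 drops to a single bond, C4-C5 drops to a single bond, and C9-C6 drops to a single bond.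

At the saddle point the reacting atoms form a ring of six atoms; the diene is s-cis there and the approach is endo.

Now to your question. How high is the climb from the two free molecules to that saddle point, and what does the answer depend on? A convention comes before any energy: energies are given in electronic energy at B3LYP-D3(BJ)/def2-SVP in the gas phase, unless something else is named, and a barrier is counted from the separated molecules. That is also the level at which the saddle point and the minima on both sides were optimised; every other level named below is a single point on those structures.

For the geometry's own level the calculation gives a barrier in electronic energy above the separated molecules at B3LYP-D3(BJ)/def2-SVP in the gas phase that comes to 7.4 kcal/mol. The product side comes with a reaction energy of -46.8 kcal/mol in electronic energy between the separate, relaxed molecules of the two sides at B3LYP-D3(BJ)/def2-SVP in the gas phase.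

What does another level with the same basis set say? Here we find a barrier in electronic energy above the separated molecules at PBE0-D3(BJ)/def2-SVP//B3LYP-D3(BJ)/def2-SVP in the gas phase that comes to 5.9 kcal/mol. Against the starting value, set against B3LYP-D3(BJ)/def2-SVP, PBE0-D3(BJ)/def2-SVP//B3LYP-D3(BJ)/def2-SVP lowers the barrier, counted from the separated molecules, by 1.5 kcal/mol, both in electronic energy in the gas phase. For the whole step this level has a reaction energy of -56.5 kcal/mol in electronic energy between the separate, relaxed molecules of the two sides at PBE0-D3(BJ)/def2-SVP//B3LYP-D3(BJ)/def2-SVP in the gas phase.

And the third level, which differs in basis set too? Its single points yield a barrier in electronic energy above the separated molecules at ωB97X-D/6-311+G(d,p)//B3LYP-D3(BJ)/def2-SVP in the gas phase that comes to 15.4 kcal/mol. For the whole step it has a reaction energy of -46.3 kcal/mol in electronic energy between the separate, relaxed molecules of the two sides at ωB97X-D/6-311+G(d,p)//B3LYP-D3(BJ)/def2-SVP in the gas phase. As for the barrier's shift, set against B3LYP-D3(BJ)/def2-SVP, ωB97X-D/6-311+G(d,p)//B3LYP-D3(BJ)/def2-SVP raises the barrier, counted from the separated molecules, by 8.1 kcal/mol, both in electronic energy in the gas phase.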